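Study notes on one step. Start at the reactant end, with the two molecules as drawn: `C[N+:7](=[CH2:6])[N-:9]C(=O)C(F)(F)F.O=[N+]([O-])[CH:8]=[CH2:2]>>C[N:7]1[CH2:6][C@@H:8]([N+](=O)[O-])[CH2:2][N:9]1C(=O)C(F)(F)F`

As drawn, from left to right, this step is a 1,3-dipolar cycloaddition of an azomethine imine to an alkene.

Take the left-hand molecule, `C[N+:7](=[CH2:6])[N-:9]C(=O)C(F)(F)F`. N7 stands in the middle and carries a methyl group and the formal plus charge. It has its double bond to the methylene carbon C6 and a single bond to N9. N9 carries the formal minus charge and a carbonyl group with a trifluoromethyl group on it. The alkene, `O=[N+]([O-])[CH:8]=[CH2:2]`, has two carbons: C8 holds the nitro group, and C2 is a bare methylene end.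

Read across the arrow and the new connections appear. C6 is joined to C8, so C6-C8 forms. N9 is joined to C2, so N9-C2 forms. C6-N7 drops to a single bond, and C8-C2 drops to a single bond. The right-hand side is `C[N:7]1[CH2:6][C@@H:8]([N+](=O)[O-])[CH2:2][N:9]1C(=O)C(F)(F)F`, a five-membered ring with two neighbouring nitrogens. The methyl group stays on N7, the nitro group stays on C8, and the carbonyl group stays on N9. This path runs through a transition state of exo shape, with nitro as the reference group.

Now the path itself. What follows is electronic energy at B3LYP-D3(BJ)/def2-SVP in the gas phase, with each barrier counted from the complex of the two partners, wherever nothing else is named. The bond orders are of Wiberg's kind, in the IAO basis and the charges are IAO charges. Three things to chase: where the transition state lies, how high it stands, and how far the forming bonds have come there.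

Look at the pairs C6 and C8, N9 and C2: at 27% of the stretch of the path in which the bonds change, the electronic energy at B3LYP-D3(BJ)/def2-SVP in the gas phase is 3.5 kcal/mol above the complex of the two partners, with C6-C8 at 2.72 Å (bond order 0.09), N9-C2 at 2.34 Å (0.17).

Where does the transition state lie? The transition state comes at 51% of the stretch of the path in which the bonds change.

How high does it stand? The climb comes out as a 6.0 kcal/mol barrier above the complex of the two partners, in electronic energy at B3LYP-D3(BJ)/def2-SVP in the gas phase. Beside it stands a 9.4 kcal/mol barrier above the complex of the two partners, in electronic energy at ωB97M-V/def2-TZVP//B3LYP-D3(BJ)/def2-SVP in the gas phase.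

How far have the two forming bonds come at that point? The two forming bonds have made 32% of their change in bond order at the transition state, on average: by that measure (under 40% early, over 60% late) it is early; where it lies on the way, in per cent of the stretch, is another measure. Along the path the bonds change in one stage.

Next, C6-C8 and N9-C2 once more: at 74% of the stretch of the path in which the bonds change, the electronic energy at B3LYP-D3(BJ)/def2-SVP in the gas phase is 1.8 kcal/mol below the complex of the two partners, with C6-C8 at 2.03 Å (bond order 0.60), N9-C2 at 1.83 Å (0.69).

The path goes on beyond the point at 74% of that stretch: the energy there is still 33.6 kcal/mol above the minimum at the product end of the path. The calculation gives a reaction energy that comes to -35.4 kcal/mol between the minima at the two ends of the path, in electronic energy at B3LYP-D3(BJ)/def2-SVP in the gas phase.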